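Let us start with what is drawn. The dipole `[CH:1]#[N+:2][NH-:5]` carries only hydrogens: one on the terminal carbon C1 and one on the terminal nitrogen N5, with N2 between them. The alkyne `C[C:4]#[C:6]CO` has a methyl group on C4 and a hydroxymethyl group on C6. In the product `C[c:4]1[nH:5][n:2][cH:1][c:6]1CO` the bond C1-C6 forms and the bond N5-C4 forms, and the reacting atoms make a ring of five atoms at the transition state.

What would one expect from that alone? The forecaster reasoned that two pi bonds are traded for two sigma bonds and that an aromatic heterocycle arrives at once. It thought that the dipole is a high-energy species, so the reaction energy should be strongly negative. For the barrier, the forecaster judged that the hydrogen-only dipole ends leave open access. It reasoned that the two alkyl-type groups on the alkyne would help only weakly, and that groups at both alkyne carbons should cost something. A moderate barrier was expected.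

Now we need energies, and a convention for them: unless something else is named, an energy here is an electronic energy at ωB97M-V/def2-TZVP on geometries from B3LYP-D3(BJ)/def2-SVP in the gas phase, and a barrier is counted from the separated molecules. For the saddle point we write on the board a barrier in electronic energy above the separated molecules at ωB97M-V/def2-TZVP//B3LYP-D3(BJ)/def2-SVP in the gas phase that comes to 10.0 kcal/mol. On the height of that climb, the blind forecast of 12.0 kcal/mol for the barrier in electronic energy above the separated molecules at ωB97M-V/def2-TZVP//B3LYP-D3(BJ)/def2-SVP in the gas phase lies 2.0 kcal/mol over the calculated value and counts as a hit. The blind forecast of -72.0 kcal/mol for the reaction energy in electronic energy between the separate, relaxed molecules of the two sides at ωB97M-V/def2-TZVP//B3LYP-D3(BJ)/def2-SVP in the gas phase lies 38.3 kcal/mol over the calculated value.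

Next we walk through the kinds of energy. With vibrations in their ground state, going from electronic energy to electronic energy with zero-point energy at B3LYP-D3(BJ)/def2-SVP in the gas phase raises the barrier, counted from the separated molecules, by 1.2 kcal/mol. One step on, going from electronic energy to enthalpy at B3LYP-D3(BJ)/def2-SVP in the gas phase moves the barrier, counted from the separated molecules, by 0.6 kcal/mol, which counts as about the same. We turn now to the quantity that enters a rate expression. The free energy of activation is the difference in free energy between the saddle point and the starting molecules at a stated temperature and standard state. Here going from electronic energy to free energy (harmonic, 1 atm) at B3LYP-D3(BJ)/def2-SVP in the gas phase raises the barrier, counted from the separated molecules, by 13.5 kcal/mol. With the other treatment of the soft vibrations, going from electronic energy to free energy (low modes after Grimme, 1 atm) at B3LYP-D3(BJ)/def2-SVP in the gas phase raises the barrier, counted from the separated molecules, by 13.1 kcal/mol. Changing the standard state, we arrive at a barrier in free energy (harmonic, 1 M) above the separated molecules at ωB97M-V/def2-TZVP//B3LYP-D3(BJ)/def2-SVP in the gas phase that comes to 21.6 kcal/mol.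

Then the same geometries at other levels: the barrier in electronic energy above the separated molecules in the gas phase, always with the saddle point and the minima on both sides as optimised at B3LYP-D3(BJ)/def2-SVP, comes to 7.0 kcal/mol at B3LYP-D3(BJ)/def2-SVP, 8.0 kcal/mol at M06-2X/6-31G(d), 10.2 kcal/mol at ωB97X-D/6-311+G(d,p), 9.8 kcal/mol at ωB97X-D/def2-SVP and 10.0 kcal/mol at ωB97M-V/def2-TZVP. Finally the media. For acetonitrile, going from the gas phase to the SMD (solvation model based on density) continuum model of acetonitrile at B3LYP-D3(BJ)/def2-SVP, in electronic energy, raises the barrier, counted from the separated molecules, by 1.6 kcal/mol. For toluene, going from the gas phase to the SMD (solvation model based on density) continuum model of toluene at B3LYP-D3(BJ)/def2-SVP, in electronic energy, moves the barrier, counted from the separated molecules, by 0.8 kcal/mol, which counts as about the same.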